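The question is this: for the step `COC(=O)O[C:6](=[CH2:8])[CH2:4][O:9][C:5]#[N:2]>>COC(=O)O[C:6]([CH2:8][N:2]=[C:5]=[O:9])=[CH2:4]`, how high is the barrier, how long are the two changing bonds at the transition state, and where on the path does that transition state lie?

The forecaster thought of a single cyclic shift running through the six atoms N2, C5, O9, C4, C6 and C8. The step drawn here, read from left to right, is a [3,3]-sigmatropic rearrangement of an allylic cyanate or thiocyanate to an isocyanate or isothiocyanate.

The drawing fixes what has to change. In the reactant, C4 is a methylene carbon bonded to O9, and C8 is the methylene end of the double bond to C6. In the product, these two carbons have swapped roles: C8 carries the nitrogen, and C4 is the methylene end of a double bond. So N2-C8 forms and O9-C4 breaks. C6-C8 drops to a single bond, and C4-C6 rises to a double bond. On the other side of the chain, C5-O9 rises to a double bond, and the triple bond N2-C5 becomes a double bond. C5 stays bonded to both N2 and O9 in both structures. The carbonate ester group stands on C6 through one of its oxygens and is drawn alike on both sides.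

The forecaster judged the isocyanate to be strongly favoured over the cyanate. It reasoned that the breaking of O9-C4 would run somewhat ahead of the formation of N2-C8. The allyl part should then acquire partial cationic character, and the cyanate part should acquire partial anionic character. The forecaster argued that the oxygen on C6 would stabilise exactly this polarisation and bring the barrier down, but it was probably mistaken about that stabilisation, since an oxygen on the middle carbon of the allyl part cannot delocalise the positive charge at its ends. Because the reaction should be strongly exothermic, the transition state should sit toward the reactant side. The forecaster expected O9-C4 to be clearly stretched and N2-C8 to be still long. It concluded that the transition state would be early, with a geometry still resembling the cyanate.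

Now the energies. Energies are given in electronic energy at ωB97M-V/def2-TZVP//B3LYP-D3(BJ)/def2-SVP in the gas phase and a barrier is counted from the minimum at the reactant end of the path, unless something else is named. For the step as a whole, the calculation has a -27.6 kcal/mol reaction energy at ωB97M-V/def2-TZVP//B3LYP-D3(BJ)/def2-SVP in the gas phase, in electronic energy, between the minima at the two ends of the path. The saddle point between the two minima carries a single imaginary frequency of 323i cm-1. The climb to it comes out as a barrier of 21.2 kcal/mol at ωB97M-V/def2-TZVP//B3LYP-D3(BJ)/def2-SVP in the gas phase, in electronic energy, above the minimum at the reactant end of the path. The blind forecast of 22.0 kcal/mol for the barrier in electronic energy above the minimum at the reactant end of the path at ωB97M-V/def2-TZVP//B3LYP-D3(BJ)/def2-SVP in the gas phase lies 0.8 kcal/mol over the calculated value and counts as a hit.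

Next come the two distances. The breaking bond starts from an O9-C4 distance of 1.46 Å at the reactant end of the path. The optimised saddle structure has an O9-C4 distance of 2.02 Å at the transition state. The forecast of 2.02 Å for O9-C4 is exactly the calculated value and counts as a hit. The forming bond is best read from the other end, with an N2-C8 distance of 1.44 Å at the product end of the path. The saddle structure in turn carries an N2-C8 distance of 2.38 Å at the transition state. The forecast of 2.25 Å for N2-C8 is 0.13 Å shorter than the calculated value and counts as a hit.

What remains is the look of the transition state, and for that the electron count between the atoms helps. The bond orders are of Wiberg's kind, in the IAO basis and the charges are IAO charges, at B3LYP-D3(BJ)/def2-SVP. The two bonds named in the drawing show a bond order of 0.20 for N2-C8 at the transition state and a bond order of 0.36 for O9-C4. On the cyanate side of the ring of six atoms, the structure has a bond order of 1.52 for C5-O9 and a bond order of 2.38 for N2-C5. On the allyl side, the computed structure has a bond order of 1.36 for C4-C6 and a bond order of 1.53 for C6-C8.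

How do the changes run along the path? Along the path the bonds change in one stage. Along the path O9-C4 changes before N2-C8. In the imaginary mode, the motion divides up in this way: of the stretching of the two forming and breaking bonds in the imaginary mode, O9-C4 makes up 55%. Measured by bond order, N2-C8 stands at 21% of its change in bond order at the transition state. For the breaking bond, O9-C4 stands at 59% of its change in bond order. The pair has a synchronicity of 0.52 at the transition state. The two forming and breaking bonds have made 40% of their change in bond order on average at the transition state. The blind forecast that the transition state would be early holds: the transition state is early.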